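For the step `CC[C:5](=[C:4]=[O:3])[C:6](C)=[O:10].C[C:1](C(F)(F)F)=[O:7]>>CC[C:5]1=[C:6](C)[O:10][C@:1](C)(C(F)(F)F)[O:7][C:4]1=[O:3]`, which number is the barrier, and how does it read in each kind of energy?

Two bonds form, O10-C1 and C4-O7, and none breaks. O10 is the ketone oxygen of the oxoketene and C4 its central ketene carbon; C1 is the carbonyl carbon of the trifluoromethyl ketone and O7 the oxygen on it. In the same step, C1-O7 drops to a single bond, O10-C6 drops to a single bond, C5-C4 drops to a single bond, and C6-C5 rises to a double bond. The step drawn here, read from left to right, is a [4+2] cycloaddition of an alpha-oxoketene with a carbonyl compound to a 1,3-dioxin-4-one. The drawn product carries a six-membered ring.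

Two things stay open. How high is the bare climb from the separated molecules to the saddle point? And how far does that figure travel as zero-point energy, enthalpy, free energy, the low modes and the standard state come in?

Throughout, energies are given in electronic energy at ωB97M-V/def2-TZVP//B3LYP-D3(BJ)/def2-SVP in the gas phase, unless something else is named, and a barrier is counted from the separated molecules. The bare climb comes out as a barrier in electronic energy above the separated molecules at ωB97M-V/def2-TZVP//B3LYP-D3(BJ)/def2-SVP in the gas phase that comes to 6.9 kcal/mol.

Zero-point energy comes in next. With it, the calculation places the saddle point at a barrier in electronic energy with zero-point energy above the separated molecules at ωB97M-V/def2-TZVP//B3LYP-D3(BJ)/def2-SVP in the gas phase that comes to 8.5 kcal/mol. Going from electronic energy to electronic energy with zero-point energy at B3LYP-D3(BJ)/def2-SVP in the gas phase raises the barrier, counted from the separated molecules, by 1.6 kcal/mol.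

The enthalpy of activation is the enthalpy of the saddle point minus that of the separated molecules, where enthalpy is the electronic energy plus the zero-point, thermal and pressure-volume terms. This step has a barrier in enthalpy above the separated molecules at ωB97M-V/def2-TZVP//B3LYP-D3(BJ)/def2-SVP in the gas phase that comes to 7.7 kcal/mol. Going from electronic energy to enthalpy at B3LYP-D3(BJ)/def2-SVP in the gas phase moves the barrier, counted from the separated molecules, by 0.8 kcal/mol, which counts as about the same.

Free energy is the next kind. In the harmonic treatment, the computed saddle point stands at a barrier in free energy (harmonic, 1 atm) above the separated molecules at ωB97M-V/def2-TZVP//B3LYP-D3(BJ)/def2-SVP in the gas phase that comes to 23.0 kcal/mol. Going from electronic energy to free energy (harmonic, 1 atm) at B3LYP-D3(BJ)/def2-SVP in the gas phase raises the barrier, counted from the separated molecules, by 16.1 kcal/mol.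

What does the treatment of the low modes do to that figure? The step now shows a barrier in free energy (low modes after Grimme, 1 atm) above the separated molecules at ωB97M-V/def2-TZVP//B3LYP-D3(BJ)/def2-SVP in the gas phase that comes to 23.2 kcal/mol. Going from electronic energy to free energy (low modes after Grimme, 1 atm) at B3LYP-D3(BJ)/def2-SVP in the gas phase raises the barrier, counted from the separated molecules, by 16.3 kcal/mol.

The standard state remains. In the harmonic treatment, the molar standard state gives a barrier in free energy (harmonic, 1 M) above the separated molecules at ωB97M-V/def2-TZVP//B3LYP-D3(BJ)/def2-SVP in the gas phase that comes to 21.1 kcal/mol. Going from electronic energy to free energy (harmonic, 1 M) at B3LYP-D3(BJ)/def2-SVP in the gas phase raises the barrier, counted from the separated molecules, by 14.2 kcal/mol. With the low modes treated after Grimme, the same standard state gives a barrier in free energy (low modes after Grimme, 1 M) above the separated molecules at ωB97M-V/def2-TZVP//B3LYP-D3(BJ)/def2-SVP in the gas phase that comes to 21.3 kcal/mol. Going from electronic energy to free energy (low modes after Grimme, 1 M) at B3LYP-D3(BJ)/def2-SVP in the gas phase raises the barrier, counted from the separated molecules, by 14.4 kcal/mol.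

Where does the step lead? The path has a -23.1 kcal/mol reaction energy in electronic energy between the minima at the two ends of the path at B3LYP-D3(BJ)/def2-SVP in the gas phase. The step shows a -24.6 kcal/mol reaction energy in electronic energy between the minima at the two ends of the path at ωB97M-V/def2-TZVP//B3LYP-D3(BJ)/def2-SVP in the gas phase.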